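The forecaster could see the structures, the bonds that change, the level, the medium and the question asked. It could see no energy, no length and no bond order from the calculation.

The reaction as drawn is `Oc1ccc(-[c:9]2[n:7][n:3][cH:11][n:1][n:4]2)cc1.[CH:10]#[CH:8]>>Oc1ccc([C@@:9]23[N:7]=[N:3][C@@H:11]([N:1]=[N:4]2)[CH:8]=[CH:10]3)cc1`. As drawn, from left to right, this step is a Diels-Alder reaction of an azine with an alkyne. Partner A is `Oc1ccc(-[c:9]2[n:7][n:3][cH:11][n:1][n:4]2)cc1`, which bears N1, N3, N4, N7, C9 and C11, and partner B is `[CH:10]#[CH:8]`, which bears C8 and C10.

What can be read off the drawing? The ring of partner A has six members, four of them nitrogen. C9 and C11 stand opposite each other across that ring. C9 bears the hydroxyphenyl group and C11 bears one hydrogen. Two bonds form, C9-C10 and C11-C8. C10-C8 is a triple bond in partner B and a double bond in the product. The product also shows double bonds at N4-N1 and N7-N3, with single bonds from C9 to N4 and N7 and from C11 to N1 and N3.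

How high should the barrier be? The forecaster reasoned that partner B offered no donor group to raise its highest occupied orbital, so the barrier should be clearly above that of activated partners while staying accessible. It reasoned that the hydroxyphenyl group on C9 would slightly raise the accepting orbital of the ring, and that this should push the barrier up a little.

What lengths should the forming bonds have? The forecaster reasoned that the difference between the two ring carbons would show in the geometry. C11-C8, at the carbon with only a hydrogen, should be the shorter bond, and C9-C10, at the aryl-bearing carbon, should be the longer one. It expected the two lengths to differ slightly, since partner B was symmetric and only the ring differed at its two ends.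

What should the transition state look like? The forecaster expected a strongly exothermic step, so the transition state should not be late. With both bonds still long and the ring only partly distorted, it should be central and should not be early.

Now the calculation. Does anything stand between the two ends of the path? The path runs in one stage, through a saddle point with a single imaginary frequency of 530i cm-1. C9-C10 makes up 38% of the stretching of the two forming bonds in the imaginary mode, and C11-C8 makes up 62% of the stretching of the two forming bonds in the imaginary mode.

What do the forming bonds measure? The calculation finds C9-C10 measuring 2.23 Å at the transition state. The forecast of 2.28 Å for C9-C10 turned out 0.05 Å too long, which counts as a hit. At the ring carbon with the hydrogen, the optimised structure has C11-C8 measuring 2.07 Å. The forecast of 2.18 Å for C11-C8 turned out 0.11 Å too long, which counts as a hit. Set side by side, C11-C8 at the transition state, 2.07 Å, is shorter than C9-C10, 2.23 Å. The path closes with C9-C10 measuring 1.49 Å at the product end of the path and C11-C8 measuring 1.48 Å.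

The next question concerns bond orders, and by bond order is meant the Wiberg bond order in the IAO basis, at B3LYP-D3(BJ)/def2-SVP. The two new bonds stand at a C9-C10 bond order of 0.30 at the transition state and a C11-C8 bond order of 0.38. The nitrogen-nitrogen bonds of the ring show an N4-N1 bond order of 1.61 and an N7-N3 bond order of 1.61. At C9 the ring bonds to nitrogen show a C9-N4 bond order of 1.22 and a C9-N7 bond order of 1.22, and at C11 they show an N1-C11 bond order of 1.23 and an N3-C11 bond order of 1.23. The bond between the two carbons of partner B has a C10-C8 bond order of 2.53. C9-C10 has made 29% of its change in bond order, and C11-C8 has made 36% of its change in bond order. On average the two forming bonds stand at 32% of their change in bond order. As to the look of the transition state, the blind forecast that the transition state would be central does not hold: this is an early transition state.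

What remains is the energy. The level is ωB97M-V/def2-TZVP//B3LYP-D3(BJ)/def2-SVP in the gas phase, the energies are given in electronic energy and a barrier is counted from the complex of the two partners, unless something else is named. Which pair of frontier orbitals lies closer? The gap from the HOMO of partner B to the LUMO of partner A at B3LYP-D3(BJ)/def2-SVP, 5.2 eV, is smaller than the gap from the HOMO of partner A to the LUMO of partner B at B3LYP-D3(BJ)/def2-SVP, 7.3 eV. What does the climb consist of? The 18.7 kcal/mol of electronic energy to distort partner A, the 9.3 kcal/mol of electronic energy to distort partner B and the electronic interaction energy of -12.9 kcal/mol between them add up to the barrier of 15.1 kcal/mol in electronic energy above the separated molecules at B3LYP-D3(BJ)/def2-SVP in the gas phase.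

How does the step end, and how high is it? The minima at the two ends are separated by a reaction energy of -33.5 kcal/mol between the minima at the two ends of the path, in electronic energy at ωB97M-V/def2-TZVP//B3LYP-D3(BJ)/def2-SVP in the gas phase. The climb itself comes out as a barrier of 21.4 kcal/mol above the complex of the two partners, in electronic energy at ωB97M-V/def2-TZVP//B3LYP-D3(BJ)/def2-SVP in the gas phase. The blind forecast of 23.0 kcal/mol for the barrier in electronic energy above the complex of the two partners at ωB97M-V/def2-TZVP//B3LYP-D3(BJ)/def2-SVP in the gas phase turned out 1.6 kcal/mol too high, which counts as a hit.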